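`CO/[CH:9]=[CH:4]/[CH:5]=[CH2:6].CN1C(=O)[CH:8]=[CH:3]C1=O`

Student: If a paper quotes one barrier for this cycloaddition, how high is that barrier at the other levels of theory?

Tutor: Let us begin with the bonds. Two new bonds have to be made: C6-C8 forms and C9-C3 forms. Nothing is broken outright. In the diene `CO/[CH:9]=[CH:4]/[CH:5]=[CH2:6]`, C6-C5 drops to a single bond and C4-C9 drops to a single bond, while C5-C4 between them rises to a double bond. In the partner `CN1C(=O)[CH:8]=[CH:3]C1=O`, C8-C3 drops to a single bond. C9 carries the methoxy group, and C8 and C3 each sit next to a carbonyl group of the imide ring. The product is `CO[C@@H]1C=CC[C@@H]2C(=O)N(C)C(=O)[C@@H]21`, in which a new six-membered carbocycle shares an edge with the five-membered imide.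

At the saddle point the reacting atoms C6, C5, C4, C9, C3 and C8 form a ring of six atoms, and the approach located is the endo one. That saddle point and the minima on both sides of it were optimised at B3LYP-D3(BJ)/def2-SVP; each of the remaining levels is a single point on those structures.

Now the open questions. How high is the barrier at the level of the optimisation? What does each of the remaining levels give for it? What does the dispersion term contribute? How much energy is released once the ring has closed?

A convention comes before any energy: the level is B3LYP-D3(BJ)/def2-SVP in the gas phase and the energies are given in electronic energy, unless something else is named; a barrier is counted from the separated molecules.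

With that settled, here is the barrier, level by level: the barrier in electronic energy above the separated molecules in the gas phase, always with the saddle point and the minima on both sides as optimised at B3LYP-D3(BJ)/def2-SVP, comes to 3.0 kcal/mol at B3LYP-D3(BJ)/def2-SVP, 15.3 kcal/mol at B3LYP/def2-SVP, 10.0 kcal/mol at M06-2X/def2-TZVP, 10.5 kcal/mol at ωB97M-V/def2-TZVP and 11.8 kcal/mol at ωB97X-D/def2-TZVP.

The reaction energy deserves a paragraph of its own. At the level of the optimisation the calculation finds a -43.7 kcal/mol reaction energy in electronic energy between the separate, relaxed molecules of the two sides at B3LYP-D3(BJ)/def2-SVP in the gas phase. With the dispersion term left out there is a -33.8 kcal/mol reaction energy in electronic energy between the separate, relaxed molecules of the two sides at B3LYP/def2-SVP//B3LYP-D3(BJ)/def2-SVP in the gas phase. Next in the list stands a -42.3 kcal/mol reaction energy in electronic energy between the separate, relaxed molecules of the two sides at M06-2X/def2-TZVP//B3LYP-D3(BJ)/def2-SVP in the gas phase. Then we have a -45.7 kcal/mol reaction energy in electronic energy between the separate, relaxed molecules of the two sides at ωB97M-V/def2-TZVP//B3LYP-D3(BJ)/def2-SVP in the gas phase, and finally a -43.3 kcal/mol reaction energy in electronic energy between the separate, relaxed molecules of the two sides at ωB97X-D/def2-TZVP//B3LYP-D3(BJ)/def2-SVP in the gas phase.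

Only now the shifts of the barrier, taken in the same order. As for the dispersion term, at B3LYP-D3(BJ)/def2-SVP, in electronic energy, the D3(BJ) dispersion term lowers the barrier, counted from the separated molecules, by 12.2 kcal/mol. Set against B3LYP-D3(BJ)/def2-SVP, M06-2X/def2-TZVP//B3LYP-D3(BJ)/def2-SVP raises the barrier, counted from the separated molecules, by 6.9 kcal/mol, both in electronic energy in the gas phase. Set against B3LYP-D3(BJ)/def2-SVP, ωB97M-V/def2-TZVP//B3LYP-D3(BJ)/def2-SVP raises the barrier, counted from the separated molecules, by 7.4 kcal/mol, both in electronic energy in the gas phase. Set against B3LYP-D3(BJ)/def2-SVP, ωB97X-D/def2-TZVP//B3LYP-D3(BJ)/def2-SVP raises the barrier, counted from the separated molecules, by 8.8 kcal/mol, both in electronic energy in the gas phase.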